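The bonds to be made and broken can all be read from the drawing: `c1ccc([C:9]([CH:4]=[CH2:7])=[CH2:5])cc1.C=C[CH:2]=[O:1]>>C=C[C@@H:2]1[CH2:5][C:9](c2ccccc2)=[CH:4][CH2:7][O:1]1`. The step drawn here, read from left to right, is a hetero-Diels-Alder reaction of a diene with a heterodienophile.

The diene is `[CH2:7]=[CH:4][C:9](=[CH2:5])c1ccccc1`, a butadiene whose four chain carbons are C5, C9, C4 and C7. C5 and C7 are its two methylene ends, C4 bears one hydrogen, and C9 bears the phenyl group. The heterodienophile is `C=C[CH:2]=[O:1]`, an aldehyde with O1 as its carbonyl oxygen and C2 as its carbonyl carbon, which bears one hydrogen and a vinyl group.

C5-C2 forms, joining one methylene end of the diene to the carbonyl carbon. C7-O1 forms, joining the other methylene end to the carbonyl oxygen. C2-O1, C5-C9 and C4-C7 each drop to a single bond, and C9-C4 rises to a double bond. At the saddle point the reacting atoms form a ring of six atoms, and the arrangement is endo, with vinyl as the reference group.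

The product is `C=C[C@@H:2]1[CH2:5][C:9](c2ccccc2)=[CH:4][CH2:7][O:1]1`, with a new six-membered ring that contains one oxygen. C2 is now a stereocentre bearing the vinyl group, and C9 holds the phenyl group on the new ring double bond.

In this class two molecules meet at the saddle point; its barriers here are measured from the separated molecules, at B3LYP-D3(BJ)/def2-SVP, on that level's own geometries and harmonic frequencies, each gas ideal at 1 atm, 298.15 K. A free energy of activation holds more than the electronic barrier: the changes in zero-point energy and thermal enthalpy, and the entropy change times minus the temperature. For this step the calculation gives 19.5 kcal/mol in electronic energy and 34.1 kcal/mol in free energy: its correction is +14.6 kcal/mol. The entropy term alone comes to +13.7 kcal/mol: at the saddle point two molecules move as one unit, and free motion has turned into vibration. In the 630 steps counted for this class the median correction is +15.1 kcal/mol, four in five from +14.2 kcal/mol to +15.9 kcal/mol; this step's correction lies inside that range. Adding 15.1 kcal/mol to the electronic barrier of each of these steps gave the one in free energy to within 0.9 kcal/mol in at least four cases in five: the margin to keep. For this step the sum is 34.6 kcal/mol, the computed barrier 34.1 kcal/mol: a gap of 0.5 kcal/mol, inside the margin.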